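`Clc1cccc([C:5]2=[C:4](Cl)[CH2:8][C:1](=[O:9])[CH2:3]2)c1`

The first thought on seeing the structures would go to the carbonyl carbon. C1 stands in a five-membered ring between the methylene carbons C3 and C8. Across the ring, a double bond joins C4 and C5; C4 carries a chlorine and C5 a chlorophenyl group. The step as drawn is this: `Clc1cccc([C:5]2=[C:4](Cl)[CH2:8][C:1](=[O:9])[CH2:3]2)c1>>[O+:9]#[C-:1].Clc1cccc([C:5]([C:4](Cl)=[CH2:8])=[CH2:3])c1`.

The step drawn here, read from left to right, is a cheletropic loss of carbon monoxide from a cyclic ketone to a diene.

What has to change on paper? C8-C1 and C3-C1 break. C1 leaves with O9 as carbon monoxide. On the right, C3 and C8 are the methylene ends of the diene, and C4 and C5 still carry the chlorine and the aryl ring.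

What would such a step cost? The forecaster expected it to be costly. It reasoned that two strong carbon-carbon bonds would have to loosen in one step. It reasoned too that C1 would have to become the divalent carbon of carbon monoxide. It expected the chlorine and the aryl ring to lower the cost somewhat by conjugating with the emerging diene.

What would the two breaking bonds look like at the transition state? The forecaster reasoned that the unsaturation growing at C3 would feed into C5 and on into the aryl ring. It reasoned that the breaking of C8-C1 would feed into C4 instead, and that the chlorine there would be a weaker stabilizer. It concluded that C3-C1 should be the longer of the two and that C8-C1 should be the shorter.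

Where would the transition state lie between the two ends? The forecaster judged that considerable bond breaking would have occurred by then. It judged also that the carbonyl would not yet be carbon monoxide. It expected a transition state central between reactant and product.

Now the energies. What follows is free energy (low modes after Grimme, 1 M) at ωB97M-V/def2-TZVP on geometries from B3LYP-D3(BJ)/def2-SVP in the gas phase wherever nothing else is named, with each barrier counted from the reactant at its lowest located minimum. Between the ketone and its two fragments, the calculation places a 12.6 kcal/mol reaction energy in free energy (low modes after Grimme, 1 M) between the separate, relaxed molecules of the two sides at ωB97M-V/def2-TZVP//B3LYP-D3(BJ)/def2-SVP in the gas phase. The step itself costs a barrier of 54.3 kcal/mol in free energy (low modes after Grimme, 1 M) above the reactant at its lowest located minimum at ωB97M-V/def2-TZVP//B3LYP-D3(BJ)/def2-SVP in the gas phase. The blind forecast of 42.0 kcal/mol for the barrier in free energy (low modes after Grimme, 1 M) above the reactant at its lowest located minimum at ωB97M-V/def2-TZVP//B3LYP-D3(BJ)/def2-SVP in the gas phase came out 12.3 kcal/mol too low.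

How far apart do the ring atoms move? The ketone has C8-C1 measuring 1.53 Å at the reactant end of the path and C3-C1 measuring 1.53 Å. On the C8 side, next comes C8-C1 measuring 2.16 Å at the transition state. The forecast of 2.00 Å for C8-C1 came out 0.16 Å too short. On the C3 side, the optimised structure has C3-C1 measuring 2.09 Å. The forecast of 2.30 Å for C3-C1 came out 0.21 Å too long. C3-C1 at the transition state, 2.09 Å, is shorter than C8-C1, 2.16 Å.

What happens in the rest of the skeleton? By bond order is meant the Wiberg bond order in the IAO basis, by charge the IAO charge, at B3LYP-D3(BJ)/def2-SVP. The carbon chain of the ring shows a bond order of 1.42 for C8-C4 at the transition state, a bond order of 1.38 for C5-C3 and a bond order of 1.34 for C4-C5. The carbon-oxygen bond of the departing group has a bond order of 2.26 for C1-O9.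

What of the atom that leaves? In the calculation, C1 bears a charge of 0.40 e on C1 at the reactant end of the path and a charge of 0.21 e on C1 at the transition state.

How far have the two breaking bonds come? The bond order of C8-C1 at the transition state, 0.39, and that of C3-C1, 0.43, are about the same. C8-C1 stands at 60% of its change in bond order at the transition state, and C3-C1 stands at 56% of its change in bond order. The two breaking bonds have made 58% of their change in bond order on average. C8-C1 and C3-C1 are about equally far along at the transition state, with a synchronicity of 0.97 at the transition state. The path runs in one stage. On the place of the saddle point between the two ends, the blind forecast that the transition state would be central holds: the saddle point is central.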